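`COC(=O)[C:1]#[N+:4][O-:7].C/[CH:6]=[N:9]/C`

Student: How do these two partners join into a ring, and how high is the climb on the way?

Tutor: Let us take it slowly and begin with the ring of five atoms in which the bonds change: C1, N4 and O7 come from one partner, C6 and N9 from the other. The reaction as drawn is `COC(=O)[C:1]#[N+:4][O-:7].C/[CH:6]=[N:9]/C>>COC(=O)[C:1]1=[N:4][O:7][C@@H:6](C)[N:9]1C`. As drawn, from left to right, this step is a 1,3-dipolar cycloaddition of a nitrile oxide to an imine.

Read the left side atom by atom. In the nitrile oxide, C1 carries the ester group and is joined by a triple bond to N4, and N4 is joined to O7, the end of the chain. In the imine, C6 carries a methyl group and one hydrogen and is joined by a double bond to N9, which carries a methyl group of its own. Now read the right side. The same five atoms stand in one ring, in the order C1, N4, O7, C6, N9, and back to C1. The ester group stays on C1, outside the ring, and each methyl group stays on its own atom. Two bonds form, C1-N9 and O7-C6. N9-C6 drops to a single bond, and C1-N4 drops from a triple to a double bond.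

What we still want to learn is where the transition state lies, how the two new bonds share the change, and what the climb costs. Two conventions come along from here on. The bond orders are of Wiberg's kind, in the IAO basis. Also, unless something else is named, barriers are counted from the complex of the two partners and given in electronic energy, in the gas phase, at B3LYP-D3(BJ)/def2-SVP.

Where on the path does the transition state lie? The transition state lies at 17% of the stretch of the path in which the bonds change. The atoms to watch there are C1, N9, O7 and C6. At 17% of the stretch of the path in which the bonds change, the electronic energy at B3LYP-D3(BJ)/def2-SVP in the gas phase is 13.8 kcal/mol above the complex of the two partners, with C1-N9 at 2.00 Å (bond order 0.34), O7-C6 at 2.89 Å (0.07). For the climb to that point, the calculation has a barrier that comes to 13.8 kcal/mol in electronic energy above the complex of the two partners at B3LYP-D3(BJ)/def2-SVP in the gas phase. Beside it stands a barrier that comes to 16.0 kcal/mol in electronic energy above the complex of the two partners at ωB97M-V/def2-TZVP//B3LYP-D3(BJ)/def2-SVP in the gas phase.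

Which of the two new bonds has come further at that point? C1-N9 is further along than O7-C6 at the transition state. How far along is the transition state as a whole? At the transition state the two forming bonds stand, on average, at 19% of their change in bond order; under 40% counts as early and over 60% as late, so it is early; the per cent of the stretch measures something else, the place on the way.

Do the two bonds change together or one after the other? Along the path O7-C6 lags behind C1-N9. Where does each one reach the middle of its change? C1-N9 reaches half of its change at 25% of the stretch of the path in which the bonds change, and O7-C6 reaches half of its change at 72% of that stretch. The path runs in two stages through a single transition state, with no minimum between them.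

Now return to C1-N9 and O7-C6 once more. At 100% of the stretch of the path in which the bonds change, the electronic energy at B3LYP-D3(BJ)/def2-SVP in the gas phase is 28.1 kcal/mol below the complex of the two partners, with C1-N9 at 1.41 Å (bond order 1.05), O7-C6 at 1.46 Å (0.89). The point at 100% of that stretch is not the path's end: its energy stands 2.9 kcal/mol above the minimum at the product end of the path. The step has a reaction energy of -31.0 kcal/mol in electronic energy between the minima at the two ends of the path at B3LYP-D3(BJ)/def2-SVP in the gas phase.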